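`C/N=[C:2]1\[O:9][CH2:1][CH2:5]1`

Which bonds among C1, C2, C5 and O9 have to be made and broken can be read from the drawn reaction, `C/N=[C:2]1\[O:9][CH2:1][CH2:5]1>>CN=[C:2]=[O:9].[CH2:1]=[CH2:5]`. In this step, as in every member of its class, a carbon-carbon bond breaks, a carbon-oxygen bond breaks, a carbon-carbon single bond becomes a double bond and a carbon-oxygen single bond becomes a double bond; the members are steps that start from one molecule, all from two public data sets and recomputed here. In the steps of one class the same bonds change and the same ones share an atom; the members have at most 9 non-hydrogen atoms. The reactant, `C/N=[C:2]1/[CH2:5][CH2:1][O:9]1`, is one neutral molecule built on a ring of four atoms: one oxygen, O9, and three carbons, C1, C2 and C5. C1 and C5 are methylene carbons, each bearing two hydrogens; C1 is bonded to O9, and C5 is bonded to C2. C2 has no hydrogen. It stands in the ring between O9 and C5 and carries, outside the ring, a double bond to a nitrogen, and that nitrogen bears a methyl group. C2-C5 and C1-O9 are opposite sides of the ring. Both break, so the molecule comes apart into two fragments. C5-C1 rises to a double bond, and the fragment with C1 and C5 is ethylene, `C=C`. C2-O9 rises to a double bond, and the other fragment is methyl isocyanate, `CN=[C:2]=[O:9]`, in which C2 bears two double bonds, one to nitrogen and one to O9. On geometries from B3LYP-D3(BJ)/def2-SVP throughout: electronic energies in the gas phase, with barriers from the minimum at the reactant end of the path. From B3LYP/def2-SVP to B3LYP-D3(BJ)/def2-SVP this step's barrier goes from 53.0 kcal/mol to 52.4 kcal/mol: by -0.6 kcal/mol. Of its class 99 steps are computed alike: for them that move has a median of -0.5 kcal/mol, and eight of ten lie between -0.8 kcal/mol and -0.2 kcal/mol: this step lies inside that span. A next step of this class computed alike: its barrier at B3LYP/def2-SVP plus the class's median, give or take 0.3 kcal/mol, is what to expect at B3LYP-D3(BJ)/def2-SVP: it held in eight of ten or more of these steps. Taken as it is, this step's barrier at B3LYP/def2-SVP misses the one at B3LYP-D3(BJ)/def2-SVP by 0.6 kcal/mol; the class's median added gives a sum of 52.5 kcal/mol, 0.1 kcal/mol away: within the allowance. This step is itself among the 99 steps counted.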